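Study notes, one step: `O1[C@]23Oc4c[c:3]c(OC[CH:6]=[CH2:5])c5c4[C@]1([C@H](O)[C@H](Cl)C5=O)Oc1cccc(c13)C(=O)C[C@H]2OC>>c1[c:3]2[C@H:6]([CH2:5])COc2c2C([C@@H](Cl)[C@@H](O)[C@]34Oc5c6c(C(=O)C[C@@H](OC)[C@@]6(Oc1c32)O4)ccc5)=O`.

Reading the groups off the drawing: C3 is a ring carbon with an open valence and no hydrogen. One ring neighbour of C3 bears a hydrogen, and the other bears the allyloxy group. From that ether oxygen the chain runs through a methylene to C6, which is double-bonded to the terminal C5. C6-C3 is the one bond drawn as forming, and C5-C6 turns into a single bond. In the drawn product, C5 is a methylene end with an open valence.

What happens here is a closure of a five-membered ring by an aryl radical at an allyl group.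

The forecaster reasoned that a sigma aryl radical would be very reactive. It expected a new carbon-carbon sigma bond much stronger than the alkene pi bond given up. The forecaster inferred a large driving force and an early transition state from this. It thought the approach angle for the five-membered ring would add a little to the electronic barrier. Freezing rotations about the two chain bonds should cost some free energy as well. The forecaster expected the tether to compress the forming bond only slightly.

Next, the transition state and the barrier. Gas-phase free energy (Grimme's treatment of low modes, at 298 K and 1 atm) is meant, counted from the path's first minimum. Both geometries and energies stem from the neural network potential OrbMol v2.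

The alkene bond in the reactant shows C5-C6 measuring 1.32 Å at the start of the path. The saddle point has a C6-C3 length of 2.34 Å in the transition structure, alongside C5-C6 measuring 1.34 Å at the transition state. The forecast of 2.32 Å for C6-C3 lay 0.02 Å too short. The product has C6-C3 at 1.52 Å at the end of the path and C5-C6 measuring 1.49 Å at the path's product end.

How high is the step? The computation gives a barrier of 3.3 kcal/mol. The blind forecast of 6.0 kcal/mol for the barrier proved 2.7 kcal/mol too high. On the energy balance, the step comes with a reaction energy that comes to -34.3 kcal/mol between the minima at either end. The barrier is that of a single initial conformer. The potential stands in for ωB97M-V/def2-TZVPD.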